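Which bonds change in the step `CC(C)[N:7]=[N+:8]=[N-:6].CCN(C)[C:3]#[N:4]>>CCN(C)[c:3]1[n:7](C(C)C)[n:8][n:6][n:4]1`, what does its transition state look like, and how high is its barrier?

The bonds change in a ring of five atoms, running C3, N7, N8, N6, N4 and back to C3. As drawn, from left to right, this step is a 1,3-dipolar cycloaddition of an organic azide to a cyano group. Partner A is `CC(C)[N:7]=[N+:8]=[N-:6]`, which bears N6, N7 and N8, and partner B is `CCN(C)[C:3]#[N:4]`, which bears C3 and N4.

Reading the drawing, two bonds form, N7-C3 and N6-N4, and no bond is drawn as breaking. The other ring bonds, N7-N8, N8-N6 and C3-N4, stand in the partners and stay in the product. N7 carries the isopropyl group, and N8 lies between N7 and N6 in the chain of three nitrogens. N6 is the open end of that chain and bears no substituent. C3 carries the nitrogen with the ethyl and methyl groups, and N4 is the bare end of the cyano group.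

How long are the two new bonds at the saddle point? The optimised structure, which has a single imaginary frequency of 454i cm-1, shows N7-C3 at 1.94 Å and N6-N4 at 2.16 Å at the transition state. The finished ring has N7-C3 measuring 1.36 Å at the product end of the path and N6-N4 measuring 1.35 Å.

The bond orders are of Wiberg's kind, in the IAO basis and the charges are IAO charges, at B3LYP-D3(BJ)/def2-SVP. What has become of each ring bond at the saddle point? The bonds present in the partners show a bond order of 1.36 for N7-N8 at the transition state, a bond order of 2.18 for N8-N6 and a bond order of 2.36 for C3-N4. The bond order of N6-N4 at the transition state, 0.33, is smaller than that of N7-C3, 0.40. In terms of progress, N7-C3 stands at 32% of its change in bond order at the transition state, and N6-N4 stands at 25% of its change in bond order. Where does this place the saddle point between reactant and product? On average the two forming bonds stand at 29% of their change in bond order, and this is an early transition state.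

Which partner gives electrons on the way there? Partner A has given up 0.10 e of charge at the transition state, and partner B has taken up 0.10 e of charge at the transition state. In how many stages does the change run? Along the path the bonds change in one stage.

Now the energies, starting with the height of the saddle point. Unless something else is named, barriers are counted from the complex of the two partners and given in electronic energy, in the gas phase, at ωB97M-V/def2-TZVP//B3LYP-D3(BJ)/def2-SVP. The calculation gives a barrier that comes to 28.8 kcal/mol above the complex of the two partners, in electronic energy at ωB97M-V/def2-TZVP//B3LYP-D3(BJ)/def2-SVP in the gas phase. The step ends with a -31.5 kcal/mol reaction energy between the minima at the two ends of the path, in electronic energy at ωB97M-V/def2-TZVP//B3LYP-D3(BJ)/def2-SVP in the gas phase.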